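Start with what is drawn. The amine `C[CH2:8][CH2:4]N` carries its amino group on C4, and C4 also bears H4. The neighbouring carbon C8 bears H8 and a methyl group. The partner `[NH:9]=[C:3]=O` has C3 sitting between an oxygen and N9, with a double bond on each side. The products are the enamine `C/[CH:8]=[CH:4]\N` and the amide `[NH2:9][CH:3]=O`. Reading one side against the other, C4-H4 breaks and C3-H4 forms, while C8-H8 breaks and N9-H8 forms. C4-C8 rises to a double bond, and N9-C3 drops to a single bond. The reacting atoms close a ring of six atoms at the transition state.

What would one expect from these structures alone? The forecaster reasoned that the amino group on C4 makes H4 hydride-like and that C3 is the end that takes it up. It reasoned that C4 then turns cation-like, and that N9 picks up negative charge and pulls H8 off as a proton. The forecaster expected C8-H8 to loosen early under the pull of the cation-like C4, and it expected N9-H8 to form only once N9 had become basic enough. From this the forecaster inferred a path in two stages over a single barrier. The transition state should sit near the middle, the forecaster argued, since two bonds from carbon to hydrogen would have to be largely broken while the new ones were partly made. The forecaster expected a high barrier from breaking both of these bonds in a ring, and it thought that the amino group would take something off it.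

Now the path itself, with two conventions set down beforehand. For the energies, barriers are counted from the complex of the two partners; unless something else is named they are given in electronic energy, in the gas phase, at B3LYP-D3(BJ)/def2-SVP. For the bonds, by bond order is meant the Wiberg bond order in the IAO basis.

The place to look at to begin with is H4, between C4 and C3, with H8 beside it for contrast: at 48% of the stretch of the path in which the bonds change the electronic energy at B3LYP-D3(BJ)/def2-SVP in the gas phase is 44.1 kcal/mol above the complex of the two partners, with C3-H4 at 1.32 Å (bond order 0.51), N9-H8 at 1.74 Å (0.13), C4-H4 at 1.52 Å (0.39), C8-H8 at 1.13 Å (0.78). The saddle point comes further on: the transition state lies at 65% of the stretch of the path in which the bonds change. On its character, the blind forecast that the transition state would be central holds: judged by how far the bond changes have come, the transition state is central.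

How high is the top? The path shows a barrier in electronic energy above the complex of the two partners at B3LYP-D3(BJ)/def2-SVP in the gas phase that comes to 46.5 kcal/mol. An energy on the same geometry with the second method yields a barrier in electronic energy above the complex of the two partners at ωB97M-V/def2-TZVP//B3LYP-D3(BJ)/def2-SVP in the gas phase that comes to 55.2 kcal/mol. The blind forecast of 38.0 kcal/mol for the barrier in electronic energy above the complex of the two partners at B3LYP-D3(BJ)/def2-SVP in the gas phase lies 8.5 kcal/mol under the calculated value.

Next, watch H8 on its way from C8 to N9. As for the sequence of the two hydrogens, along the path C8-H8 lags behind C4-H4, and along the path N9-H8 lags behind C3-H4. Each transfer has its own midpoint. For H4, C4-H4 is half changed at 44% of the stretch of the path in which the bonds change. For H8, C8-H8 is half changed at 75% of that stretch, and N9-H8 is half changed at 76% of that stretch. Concerning the two bonds of H8: the blind forecast that C8-H8 would change before N9-H8 along the path does not hold: along the path C8-H8 and N9-H8 change together. Regarding the overall form of the path, the forecast that the path would run in two stages does not hold: along the path the bonds change in one stage.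

What remains is the product end, where both hydrogens can be checked against their new partners: at 98% of the stretch of the path in which the bonds change the electronic energy at B3LYP-D3(BJ)/def2-SVP in the gas phase is 21.2 kcal/mol above the complex of the two partners, with C3-H4 at 1.10 Å (bond order 0.86), N9-H8 at 1.03 Å (0.81), C4-H4 at 1.88 Å (0.05), C8-H8 at 1.80 Å (0.09).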